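Look at the reacting atoms in `C[C:8](=[O:4])[C:1](C)=[C:5]=N>>[H]/N=[C:5]1\[O:4][C:8](C)=[C:1]1C`, and you see that C8 carries a methyl group and C1 carries another. The class of this step gathers steps that start from one molecule, drawn from a public data set and recomputed at one level, in each of which, as here, a carbon-oxygen bond forms, a carbon-carbon single bond becomes a double bond, a carbon-carbon double bond becomes a single bond and a carbon-oxygen double bond becomes a single bond. The sorting looks at the changing bonds and at which of them share an atom, at nothing beyond in the molecule; the members hold up to 8 non-hydrogen atoms.

What is the reactant, then? It is one open chain, a ketone and a ketenimine in a single molecule. C8 is the carbonyl carbon, doubly bonded to O4 and joined by a single bond to C1. C1 is doubly bonded to C5, and C5 is doubly bonded in turn to a nitrogen that carries one hydrogen. You will notice that C5 has two double bonds and no other substituent.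

Which bond is new? C5-O4 forms, between the carbonyl oxygen and the carbon that holds the nitrogen. C1-C5 drops to a single bond. C8-C1 rises to a double bond. C8-O4 drops to a single bond.

And what do you find in the product? You find a ring through O4, C8, C1 and C5, with the imine nitrogen and its hydrogen outside that ring on C5. O4 now bears two carbons, C8 and C5.

One level throughout, B3LYP-D3(BJ)/def2-SVP, gas phase, geometries and harmonic frequencies included; in this class one molecule passes through the saddle point; each barrier is taken from the minimum at the reactant end of the path. At absolute zero the vibrations still hold energy, the zero-point energy; its change up to the saddle point corrects the electronic barrier. For this step the calculation gives 22.5 kcal/mol in electronic energy and 21.1 kcal/mol with zero-point energy: its correction is -1.4 kcal/mol. Among 108 steps of this class the correction runs from -1.6 kcal/mol to -0.3 kcal/mol in four cases of five, with -0.9 kcal/mol as its median; the step told here lies inside that range. The rule to carry over: electronic barrier less 0.9 kcal/mol gives the barrier with zero-point energy, within 0.7 kcal/mol for at least four in five counted steps. Here: 21.6 kcal/mol with the median correction, 21.1 kcal/mol by the calculation: 0.5 kcal/mol apart, inside the margin.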